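Before any number, what do the drawings say? The methyl member runs as `C/[CH:3]=[N+:2](/C)[O-:9].CC[C:4](C)=[CH2:8]>>CC[C@@:4]1(C)[C@@H:3](C)[N:2](C)[O:9][CH2:8]1`, and the acetyl member starts from `CC(=O)/[CH:3]=[N+:2](/C)[O-:9]` with the same alkene. Two bonds form, C3-C4 and O9-C8, and the drawn product holds a ring of five atoms. On the alkene, C4 carries a methyl and an ethyl group, and C8 is a bare methylene end. N2 carries a methyl group and is bonded to O9. C3 carries one hydrogen and the group that varies: a methyl group in one member, an acetyl group in the other. The change sits directly on an atom that gains a bond.

What could be said from the structures alone? The forecaster reasoned that the alkene would supply the filled orbital and the dipole the empty one. It reasoned that a methyl group would leave the dipole poorly matched to this alkene. The forecaster argued that an acetyl group on C3 should pull density out of the dipole and lower its empty orbital. The forecaster concluded that the acetyl member should have the lower barrier and named a size for the gap.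

What follows is electronic energy at ωB97M-V/def2-TZVP on geometries from B3LYP-D3(BJ)/def2-SVP in the gas phase, with each barrier counted from the separated molecules, wherever nothing else is named. The blind forecast that the acetyl member would have the lower barrier holds: the barrier in electronic energy above the separated molecules at ωB97M-V/def2-TZVP//B3LYP-D3(BJ)/def2-SVP in the gas phase for the acetyl member, 18.2 kcal/mol, is lower than that for the methyl member, 22.4 kcal/mol. On size, the blind forecast of 3.0 kcal/mol for the gap by which the acetyl member would lie below the other, both barriers taken in electronic energy above the separated molecules at ωB97M-V/def2-TZVP//B3LYP-D3(BJ)/def2-SVP in the gas phase, came out 1.2 kcal/mol too small, which counts as a hit. Read from one member to the other, the barrier in electronic energy above the separated molecules at ωB97M-V/def2-TZVP//B3LYP-D3(BJ)/def2-SVP in the gas phase of the methyl member lies 4.2 kcal/mol above that of the acetyl member.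

What happens at each saddle point? Each bond has to be examined in turn. The varied group stands on C3. The bond to ask about is then C3-C4, the new bond at that atom. For progress along a bond, the bond orders are of Wiberg's kind, in the IAO basis, at B3LYP-D3(BJ)/def2-SVP. The two members are about the same in the C3-C4 distance, the share of its change in bond order that C3-C4 has made and the share of its change in bond order that O9-C8 has made, all at the transition state. The acetyl member shows lengths of 2.22 Å for C3-C4 and 2.00 Å for O9-C8 at the transition state of the acetyl member, and the methyl member shows lengths of 2.20 Å for C3-C4 and 2.07 Å for O9-C8 at the transition state of the methyl member.

That leaves O9-C8, the new bond at the methylene end of the alkene. How long is it in each member? O9-C8 at the transition state of the acetyl member, 2.00 Å, is shorter than that bond at the transition state of the methyl member, 2.07 Å. How do the two new bonds stand against each other within the acetyl member? At the transition state of the acetyl member, O9-C8 and C3-C4 are about equally far along. And where on the path does the saddle point lie? The transition state is central in both members.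

Where does the step end? The reaction energy in electronic energy between the separate, relaxed molecules of the two sides at ωB97M-V/def2-TZVP//B3LYP-D3(BJ)/def2-SVP in the gas phase for the methyl member, -27.4 kcal/mol, is higher than that for the acetyl member, -29.3 kcal/mol. What do the barriers look like at the level of the geometries? The barrier in electronic energy above the separated molecules at B3LYP-D3(BJ)/def2-SVP in the gas phase for the acetyl member, 13.2 kcal/mol, is lower than that for the methyl member, 16.3 kcal/mol.

Does the O9-C8 distance at the transition state go along with the barrier here?

In this pair the lower barrier in electronic energy above the separated molecules at ωB97M-V/def2-TZVP//B3LYP-D3(BJ)/def2-SVP in the gas phase goes with the shorter O9-C8 distance at the transition state.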